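Two bonds have to be made in `O=C1CC[N+:8](=[CH2:9])[N-:6]1.C[C:3](C1CC1)=[CH2:4]>>C[C@@:3]1(C2CC2)[CH2:9][N:8]2CCC(=O)[N:6]2[CH2:4]1`, C9-C3 and N6-C4, and two others, C9-N8 and C3-C4, each drop to a single bond. The step drawn here, read from left to right, is a 1,3-dipolar cycloaddition of an azomethine imine to an alkene. The azomethine imine `[CH2:9]=[N+:8]1CCC(=O)[N-:6]1` is built on a five-membered ring of a carbonyl carbon, two methylene carbons and two adjacent nitrogen atoms. N8 carries the formal positive charge and a double bond to C9, a methylene carbon outside the ring. N6 carries the formal negative charge and is bonded to N8 and to the carbonyl carbon. The alkene `[CH2:4]=[C:3](C)C1CC1` has a methyl group and a cyclopropyl group on C3, and C4 is a terminal methylene carbon. In the product `C[C@@:3]1(C2CC2)[CH2:9][N:8]2CCC(=O)[N:6]2[CH2:4]1` a new five-membered ring runs through C3, C9, N8, N6 and C4, and it shares the two nitrogen atoms with the original ring. There C3 is a stereocentre, bonded to the methyl group, the cyclopropyl group, C9 and C4. N8 and N6 carry no formal charge in the product. One level serves throughout, B3LYP-D3(BJ)/def2-SVP, and the energies are electronic; every structure stays as optimised in the gas phase; a solvent model changes the energy alone; as its zero a barrier has the separated molecules. For this step a barrier of 12.8 kcal/mol in a conductor-like polarizable continuum model of acetonitrile stands beside one of 12.4 kcal/mol in the SMD (solvation model based on density) continuum model of acetonitrile: a change of -0.4 kcal/mol. With 247 steps of this class counted, the shift of the barrier has -0.7 kcal/mol as its median and -1.2 kcal/mol to -0.4 kcal/mol as the span of eight in ten; this step is one of the counted; it lies at the upper edge of that span. Where a further step of this class comes in, the estimate of the barrier in the SMD model of acetonitrile is the value in the conductor-like model of acetonitrile less 0.7 kcal/mol; the margin that goes with the estimate is 0.5 kcal/mol, the span's greatest distance from the median; the margin is as wide as the shift scatters in the class and says nothing of a model's accuracy; at 0.5 kcal/mol the margin is over half of the median's 0.7 kcal/mol: the rule says which way the barrier shifts rather than how far. Taking this step as the case, 12.8 kcal/mol less 0.7 kcal/mol is 12.1 kcal/mol, beside 12.4 kcal/mol computed in the SMD model of acetonitrile, and that leaves 0.3 kcal/mol, inside the margin; had nothing been taken off, 0.4 kcal/mol would lie between the two.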